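`CC(=O)/[CH:2]=[CH:9]/C(C)C.C[C:3](=[O:5])[O:1][OH:6]`

How high is the barrier of this step, and does the number depend on the level of theory I pick?

Three bonds have to form, C2-O6, C9-O6 and H6-O5, and two have to break, O6-H6 and O6-O1, in this reaction: `CC(=O)/[CH:2]=[CH:9]/C(C)C.C[C:3](=[O:5])[O:1][OH:6]>>CC(=O)[C@H:2]1[C@H:9](C(C)C)[O:6]1.C[C:3]([OH:5])=[O:1]`. The step drawn here, read from left to right, is an epoxidation of an alkene by a peracid (the Prilezhaev reaction).

Let us read the left side slowly. The alkene carbons are C2 and C9: C2 carries the acetyl group and C9 the isopropyl group. In the peracid, O6 carries H6 and is bonded to O1. O1 is bonded to C3, and C3 also bears O5 as its carbonyl oxygen. Now the right side. O6 is bonded to both C2 and C9, so a three-membered ring closes, and C2-C9 drops to a single bond. The former H6 is now bonded to O5. C3-O5 drops to a single bond and O1-C3 rises to a double bond, and that gives the acid on the right.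

The saddle point and the minima on both sides were optimised at B3LYP-D3(BJ)/def2-SVP in gas phase. The saddle point has the s-cis shape: the oxygen of the non-reacting carbonyl group on C2 lies on the same side of its bond to C2 as the double bond C2-C9. Every other level is a single point on those structures. Two questions are open. How high is the barrier at each level? And how large is the shift against the level of the optimisation?

Energies are given in electronic energy at B3LYP-D3(BJ)/def2-SVP in the gas phase and a barrier is counted from the separated molecules, unless something else is named. The step faces a 10.8 kcal/mol barrier in electronic energy above the separated molecules at B3LYP-D3(BJ)/def2-SVP in the gas phase. From left to right, the calculation has a reaction energy of -47.7 kcal/mol in electronic energy between the separate, relaxed molecules of the two sides at B3LYP-D3(BJ)/def2-SVP in the gas phase.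

Now take PBE0-D3(BJ)/def2-SVP, which keeps the basis set of the optimisation and has another functional. Its single points yield a 14.7 kcal/mol barrier in electronic energy above the separated molecules at PBE0-D3(BJ)/def2-SVP//B3LYP-D3(BJ)/def2-SVP in the gas phase. With B3LYP-D3(BJ)/def2-SVP as the reference, PBE0-D3(BJ)/def2-SVP//B3LYP-D3(BJ)/def2-SVP gives a barrier, counted from the separated molecules, that is 3.9 kcal/mol higher, in electronic energy in the gas phase. For the reaction as a whole, the same single points yield a reaction energy of -53.0 kcal/mol in electronic energy between the separate, relaxed molecules of the two sides at PBE0-D3(BJ)/def2-SVP//B3LYP-D3(BJ)/def2-SVP in the gas phase.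

The remaining level, ωB97X-D/def2-TZVP, differs from the level of the optimisation in functional and in basis set. Here the step faces a 23.6 kcal/mol barrier in electronic energy above the separated molecules at ωB97X-D/def2-TZVP//B3LYP-D3(BJ)/def2-SVP in the gas phase. Between the two sides of the reaction stands a reaction energy of -51.1 kcal/mol in electronic energy between the separate, relaxed molecules of the two sides at ωB97X-D/def2-TZVP//B3LYP-D3(BJ)/def2-SVP in the gas phase. With B3LYP-D3(BJ)/def2-SVP as the reference, ωB97X-D/def2-TZVP//B3LYP-D3(BJ)/def2-SVP gives a barrier, counted from the separated molecules, that is 12.8 kcal/mol higher, in electronic energy in the gas phase.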